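`CO[C:5]1=[CH:2][CH:8]=[CH:1][C@@H:3]1[SiH3:9]>>CO[C:5]1([SiH3:9])[CH:2]=[CH:8][CH:1]=[CH:3]1`

`c1coc([C:5]2=[CH:2][CH:8]=[CH:1][C@H:3]2[SiH3:9])c1>>c1coc([C:5]2([SiH3:9])[CH:3]=[CH:1][CH:8]=[CH:2]2)c1`

Taken from left to right as drawn, the one reaction is a [1,5]-sigmatropic shift of a silyl group around a cyclopentadiene ring and so is the other.

Both the methoxy member and the 2-furyl member are built on one five-membered carbon ring, running C5, C2, C8, C1, C3 and back to C5, and both carry one silyl group, Si9. On the left-hand side of each reaction stands a cyclopentadiene whose one saturated ring carbon, C3, holds a hydrogen and the silyl group. On the right-hand side stands its isomer, whose saturated ring carbon is C5, holding the silyl group and the changed group. The right-hand side has the new bond Si9-C5, and the bond Si9-C3 is gone. In the ring, C5-C2 and C8-C1 each drop to a single bond, while C3-C1 and C2-C8 each rise to a double bond. The one group changed is the substituent on C5: a methoxy group, joined through its oxygen, in the methoxy member, and a 2-furyl group, joined through the furan carbon next to the ring oxygen, in the 2-furyl member. On the left-hand side this group stands on C5, a ring neighbour of C3 and itself an atom whose bonds change. On the right-hand side it stands on C5 again, beside the silyl group.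

Reaction energies are ranked with their signs, the more negative being the lower, and not ranked at 1.0 kcal/mol or less apart; the same structures, those optimised at B3LYP-D3(BJ)/def2-SVP, are used at both levels; gas phase and electronic energy are common to the four reaction energies; either member's reaction energy is a difference between the reactant and the product, each at its lowest located minimum: right-hand side less left-hand side.

The methoxy member has a reaction energy of 14.5 kcal/mol at M06-2X/def2-TZVP, the 2-furyl member one of 7.0 kcal/mol; the difference comes to 7.5 kcal/mol, and the lower value belongs to the 2-furyl member.

At ωB97M-V/def2-TZVP the reaction energy of the methoxy member is 14.1 kcal/mol and that of the 2-furyl member 6.0 kcal/mol, so that the 2-furyl member lies 8.1 kcal/mol lower.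

Run the 2-furyl member's reaction forwards and the methoxy member's backwards, on paper: the energy of that exchange is the 2-furyl member's reaction energy less the methoxy member's.

The methoxy member's reaction energy shifts by -0.4 kcal/mol between M06-2X/def2-TZVP and ωB97M-V/def2-TZVP; the 2-furyl member's shifts by -1.0 kcal/mol; the difference between the two changes by 0.6 kcal/mol, from -7.5 kcal/mol to -8.1 kcal/mol.

For this class the count runs over 132 pairs, which draw on 107 reactions: the median sizes are 0.4 kcal/mol for the shift of a reaction energy and 0.3 kcal/mol for the change of a difference; in eight pairs out of ten the change stays at 0.6 kcal/mol or less; a lower member is named at M06-2X/def2-TZVP in 114 pairs; at ωB97M-V/def2-TZVP that member stays lower in 111, gives way in none, and the call is too close in 3; that count includes this pair.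

Looking ahead to the next pair of this class, estimate the difference at ωB97M-V/def2-TZVP by the one at M06-2X/def2-TZVP; eight times out of ten the two lie within 0.6 kcal/mol; in 111 of the 114 ranked pairs the lower member stays the same; for a single reaction energy the median shift is 0.4 kcal/mol, above the difference's 0.3 kcal/mol yet under two times that; what is measured is the change of level, not the error of either level.

The rule, applied to this pair, misses by 0.6 kcal/mol, within the 0.6 kcal/mol allowed; at M06-2X/def2-TZVP as at ωB97M-V/def2-TZVP, the lower reaction energy belongs to the 2-furyl member.

How often such an estimate holds was counted on some computed cases of the class; for further cases it may hold less often.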